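Look at the groups on the reacting atoms, and read them from the reaction as drawn: `C1CC1[NH2+:3][BH3-:7].COC[N:5]=[CH2:1]>>C1CC1[NH:3][BH2:7].COC[NH:5][CH3:1]`. As drawn, from left to right, this step is a transfer of two hydrogens from an amine borane to an imine.

What sits on the nitrogen of the amine borane? N3 bears a cyclopropyl group, a three-membered ring, and two hydrogens, H3 among them, and it carries a formal plus charge. Its neighbour B7 bears three hydrogens, H7 among them, and carries a formal minus charge. Now turn to the imine. Its double bond joins C1, a methylene end, to N5, and N5 bears a methoxymethyl group. Which bonds change? The H3-N3 bond breaks and H3 passes to N5, where the new bond H3-N5 forms. The B7-H7 bond breaks and H7 passes to C1, where the new bond H7-C1 forms. C1-N5 drops to a single bond. And what do you find on the right-hand side? N3 bears one hydrogen, B7 bears two, and neither atom has a formal charge. C1 is now a methyl group on N5, and H3 is the hydrogen on that nitrogen.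

The level is B3LYP-D3(BJ)/def2-SVP throughout, and the kind of energy is electronic; the structures are the gas-phase ones throughout, and a solvent model is laid on them in single-point calculations; as its zero a barrier has the separated molecules. This step has a barrier of 2.1 kcal/mol in the gas phase and one of 9.8 kcal/mol in a conductor-like polarizable continuum model of acetonitrile, and the shift is +7.7 kcal/mol. Across the 117 steps counted in this class, the shift of the barrier has +9.4 kcal/mol as its median and +6.9 kcal/mol to +11.1 kcal/mol as the span of eight in ten; this step is one of the counted; it lies within that span. For a further step that belongs to this class, the class's rule gives that step's barrier in the conductor-like model of acetonitrile as the one in the gas phase plus 9.4 kcal/mol, plus or minus 2.5 kcal/mol, the span's greatest distance from the median; no error of a continuum model is in that margin, only the spread of the shift. Carried out on this step, the rule gives 2.1 kcal/mol plus 9.4 kcal/mol, that is 11.5 kcal/mol; the calculation in the conductor-like model of acetonitrile gives 9.8 kcal/mol, so that 1.7 kcal/mol lies between the two, inside the margin; without the 9.4 kcal/mol of the rule the gap is 7.7 kcal/mol. On the same geometries the more reliable ωB97M-V/def2-TZVP gives this step a gas-phase barrier of 10.2 kcal/mol.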